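What can be read off the drawn structures? In the reactant `[H]/N=[C:6](\C)[N:7](C)/[C:9](N)=[CH:5]/C` the nitrogen N7 carries a methyl group and is bonded to two carbons. One is C6, which bears a methyl group and a double bond to an imine nitrogen. The other is C9, which bears an amino group and is double-bonded to C5. C5 carries one hydrogen and a methyl group.

Which bonds have to change? In the product `[H]/N=[C:6](\C)[C@@H:5](C)/[C:9](N)=[N:7]\C` the carbon C6, with its imine nitrogen and its methyl group, sits on C5. C6-C5 forms and N7-C6 breaks. N7-C9 rises to a double bond, and C9-C5 drops to a single bond. The four reacting atoms C6, N7, C9 and C5 make up a four-membered ring at the transition state.

What would one expect of this ring from the structures alone? The forecaster pictured C5 as a nucleophilic carbon attacking an electrophilic C6 while the bond from N7 to C6 loosened. It reasoned that the amino group on C9 and the methyl group on N7 should push electrons toward C5. The forecaster assumed that the imine on C6 could take up electron density as N7 departs. The forecaster thought that a ring of four atoms and the interrupted conjugation of the reactant would cost energy all the same. For the geometry it expected a clearly stretched carbon-nitrogen bond beside a carbon-carbon contact that should be only partly made. The forecaster judged that the stretched bond would have given up the greater share of its bond order.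

How long are the two bonds at the saddle point? The calculation gives 1.85 Å for C6-C5 and 1.57 Å for N7-C6 at the transition state. On the forming bond: the forecast of 2.15 Å for C6-C5 came out 0.30 Å too long. On the breaking bond: the forecast of 1.90 Å for N7-C6 came out 0.33 Å too long.

How far has each bond come? A word on the quantities used: charges are IAO charges and bond orders are Wiberg bond orders in the IAO basis, at B3LYP-D3(BJ)/def2-SVP on the data set's geometries. The calculation finds that C6-C5 has made 62% of its change in bond order at the transition state, and that N7-C6 has made 34% of its change in bond order. On the two changing bonds: the blind forecast that N7-C6 would be further along than C6-C5 at the transition state does not hold: C6-C5 is further along than N7-C6 at the transition state. The other two ring bonds show an N7-C9 bond order of 1.48 at the transition state and a C9-C5 bond order of 1.08.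

Where does the saddle point stand between the two sides? The calculation finds that on average the two forming and breaking bonds stand at 48% of their change in bond order, and the saddle point is central.

How is charge spread over the reacting atoms there? The calculation gives a charge of 0.27 e on C6 at the transition state, a charge of -0.26 e on C5 and a charge of -0.13 e on N7.

How high is the barrier? For the energies, the level is B3LYP-D3/TZVP in the gas phase and the energies are given in electronic energy, unless something else is named; a barrier is counted from the reactant as the data set optimised it on its own. The RGD1 data set gives the energies, at B3LYP-D3/TZVP; ours, on the set's geometries, are the bond orders and charges, at B3LYP-D3(BJ)/def2-SVP; the set assigned the saddle point to this reaction with a trained classifier, and it reports no path followed from it at a DFT level. The calculation gives a barrier in electronic energy at B3LYP-D3/TZVP in the gas phase (above the reactant as the data set optimised it on its own) that comes to 44.3 kcal/mol. On this height: the blind forecast of 35.0 kcal/mol for the barrier in electronic energy at B3LYP-D3/TZVP in the gas phase (above the reactant as the data set optimised it on its own) came out 9.3 kcal/mol too low.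

How do the two sides compare in energy? The calculation gives a -10.5 kcal/mol reaction energy in electronic energy at B3LYP-D3/TZVP in the gas phase (between the molecules of the two sides, each as the data set optimised it on its own).

And the way back? For the back reaction the calculation gives a reverse barrier of 54.8 kcal/mol in electronic energy at B3LYP-D3/TZVP in the gas phase (above the product as the data set optimised it on its own).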